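`CC(=O)[C:7]#[N+:8][O-:4].c1coc([C:3]#[N:1])n1`

Notes to self. Start from the ring of reacting atoms at the saddle point: C7, N8, O4, C3, N1, five atoms, and every bond that changes lies in that ring. The reaction as drawn: `CC(=O)[C:7]#[N+:8][O-:4].c1coc([C:3]#[N:1])n1>>CC(=O)[c:7]1[n:8][o:4][c:3](-c2ncco2)[n:1]1`. As drawn, from left to right, this step is a 1,3-dipolar cycloaddition of a nitrile oxide to a nitrile.

The first molecule, `CC(=O)[C:7]#[N+:8][O-:4]`, is a short chain. C7 carries the carbonyl carbon of an acetyl group on one side and is triple-bonded to N8 on the other. N8 bears a formal plus charge and is bonded to O4, which bears a formal minus charge. The acetyl group is the one substituent on C7, and C7 has no hydrogen. The second molecule, `[N:1]#[C:3]c1ncco1`, has a cyano group: C3 triple-bonded to N1. C3 stands on the ring carbon between the oxygen and the nitrogen of a five-membered oxazole ring, and that ring has no other substituent. No bond of the oxazole ring is on the list of changes.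

Two bonds form: C7-N1 and O4-C3. C7-N1 joins the carbon end of the first molecule to the cyano nitrogen. O4-C3 joins its oxygen end to the cyano carbon. C7-N8 is triple in the reactant and drops to a double bond, reading the product in one Kekulé form. N1-C3 is triple in the reactant and drops to a double bond in that same form. N8-O4 is drawn single on both sides of the arrow.

The product, `CC(=O)[c:7]1[n:8][o:4][c:3](-c2ncco2)[n:1]1`, has a new five-membered ring of two carbons, two nitrogens and one oxygen. C7 now bears the acetyl group, C3 bears the oxazole ring, and the formal charges are gone.

Both barriers count from the separated molecules, at B3LYP-D3(BJ)/def2-SVP, with geometries and harmonic frequencies of that level, as ideal gases at 298.15 K and 1 atm each; in this class two molecules meet at the saddle point. Added here are the changes in zero-point energy and thermal enthalpy and the entropy term, which is minus the temperature times the change in entropy. In electronic energy 9.0 kcal/mol, in free energy 21.5 kcal/mol: this reaction's correction comes to +12.5 kcal/mol. Two molecules become one unit at the saddle point, so free motion turns into vibration: the entropy term alone comes to +12.4 kcal/mol. In the 56 reactions counted for this class the median correction is +12.7 kcal/mol, four in five from +11.7 kcal/mol to +13.6 kcal/mol; here it lies inside that range. Adding 12.7 kcal/mol to the electronic barrier of each of these reactions gave the one in free energy to within 1.0 kcal/mol in at least four cases in five: the margin to keep. Here: 9.0 kcal/mol plus 12.7 kcal/mol makes 21.7 kcal/mol, against 21.5 kcal/mol computed: 0.2 kcal/mol apart, inside the margin.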